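Which bonds have to be made and broken in `c1coc([C@@H:1]2[CH:5]=[CH:9][CH2:8]2)n1>>c1coc(/[CH:1]=[CH:5]\[CH:9]=[CH2:8])n1`, named by their labelled atoms, and what does each reacting carbon carry?

The step drawn here, read from left to right, is an electrocyclic ring opening of a cyclobutene.

Let us take the bonds one at a time. C1-C8 breaks, and it is the one bond that is lost outright. The drawn structures show no bond forming between atoms that were unconnected. Three further bonds change their order: C1-C5 rises to a double bond, C9-C8 rises to a double bond, and C5-C9 drops to a single bond.

Now look at what stands at those carbons on the left. The reactant holds a four-membered ring of carbon atoms, closed in the order C1, C5, C9, C8 and back to C1. C1 is the one ring carbon with a substituent. It bears one hydrogen and an oxazole ring, joined through the oxazole carbon that lies between the oxygen and the nitrogen of that ring, and it is a stereocentre as drawn. C5 and C9 each bear one hydrogen and share the double bond of the four-membered ring. C8 is a methylene carbon with two hydrogens, bonded to C9 and to C1. None of the oxazole atoms carries a reacting label.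

The product is an open chain of the same four carbons, with the oxazole ring still on C1, now a doubly bonded carbon with one hydrogen, and a methylene end at C8. Across the new double bond between C1 and C5, the oxazole ring and C9 stand on the same side as drawn.

Counted from the reactant at its lowest located minimum; in this class one molecule passes through the saddle point; all at B3LYP-D3(BJ)/def2-SVP in the gas phase, the geometries and harmonic frequencies too. The energy that vibrations keep at absolute zero, the zero-point energy, differs between starting point and saddle point: that difference is added. In electronic energy 33.9 kcal/mol, with zero-point energy 32.1 kcal/mol: this reaction's correction comes to -1.8 kcal/mol. 208 reactions counted for the class: a median correction of -1.8 kcal/mol, four in five between -2.1 kcal/mol and -1.6 kcal/mol. A margin of 0.3 kcal/mol around the electronic barrier less 1.8 kcal/mol took in at least four in five of these reactions: keep it for a further reaction. 33.9 kcal/mol less 1.8 kcal/mol leaves 32.1 kcal/mol; computed: 32.1 kcal/mol; the gap, 0.0 kcal/mol, lies inside the margin.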